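The job in `C[Si](C)(C)[C@H:3]([CH:4]=[CH2:1])[CH2:6][C:5](F)=[CH2:9]>>C[Si](C)(C)/[CH:3]=[CH:4]/[CH2:1][CH2:9][C:5](F)=[CH2:6]` is two bonds: C1-C9 has to form and C3-C6 has to break.

As drawn, from left to right, this step is a Cope rearrangement.

Reading the drawing the way I read any substrate, C3 carries the trimethylsilyl group and the vinyl unit, whose end carbon is C1. C6 is the methylene link from C3 to C5, and C5 carries the fluorine and the methylene end C9. With C3-C6 gone and C1-C9 made, the double bonds have to move as well. C3-C4 rises to a double bond, and C5-C6 rises to a double bond. C1-C4 drops to a single bond, and C5-C9 drops to a single bond. The silicon stays on C3 and the fluorine stays on C5, so the product is a vinylsilane with an open chain ending in a fluoroalkene. The stereocentre at C3 is gone in the product as drawn.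

The saddle point and the minima on both sides were optimised at B3LYP-D3(BJ)/def2-SVP. At the saddle point the reacting atoms form a ring of six atoms, in a chair shape. Every other level here is a single-point energy on those structures. A barrier quoted in a paper is always a barrier at some level, so I want to see the spread for this one step. How high is this barrier at each level? What does the move to each other level do to it? And what is the energy balance between the two ends?

What follows is electronic energy at B3LYP-D3(BJ)/def2-SVP in the gas phase, with each barrier counted from the reactant at its lowest located minimum, wherever nothing else is named.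

Start with the shifts, taken one level at a time. Going from B3LYP-D3(BJ)/def2-SVP to B3LYP/def2-SVP//B3LYP-D3(BJ)/def2-SVP, in electronic energy in the gas phase, raises the barrier, counted from the reactant at its lowest located minimum, by 1.2 kcal/mol. Next, going from B3LYP-D3(BJ)/def2-SVP to M06-2X/6-311+G(d,p)//B3LYP-D3(BJ)/def2-SVP, in electronic energy in the gas phase, raises the barrier, counted from the reactant at its lowest located minimum, by 2.1 kcal/mol. With the other basis set under that name, going from B3LYP-D3(BJ)/def2-SVP to M06-2X/6-31G(d)//B3LYP-D3(BJ)/def2-SVP, in electronic energy in the gas phase, raises the barrier, counted from the reactant at its lowest located minimum, by 3.5 kcal/mol. Then, going from B3LYP-D3(BJ)/def2-SVP to ωB97M-V/def2-TZVP//B3LYP-D3(BJ)/def2-SVP, in electronic energy in the gas phase, raises the barrier, counted from the reactant at its lowest located minimum, by 3.9 kcal/mol. For the remaining level, going from B3LYP-D3(BJ)/def2-SVP to ωB97X-D/6-311+G(d,p)//B3LYP-D3(BJ)/def2-SVP, in electronic energy in the gas phase, raises the barrier, counted from the reactant at its lowest located minimum, by 3.9 kcal/mol.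

Now the barriers themselves, in that same order: keeping the structures of the saddle point and of the minima on both sides as B3LYP-D3(BJ)/def2-SVP gave them, the barrier in electronic energy above the reactant at its lowest located minimum in the gas phase is 33.0 kcal/mol at B3LYP-D3(BJ)/def2-SVP, 34.2 kcal/mol at B3LYP/def2-SVP, 35.1 kcal/mol at M06-2X/6-311+G(d,p), 36.5 kcal/mol at M06-2X/6-31G(d), 36.9 kcal/mol at ωB97M-V/def2-TZVP and 36.9 kcal/mol at ωB97X-D/6-311+G(d,p).

That leaves the two ends of the step. Between them lies a -0.5 kcal/mol reaction energy in electronic energy between the reactant and the product, each at its lowest located minimum at B3LYP-D3(BJ)/def2-SVP in the gas phase. Next in the same order comes a -3.8 kcal/mol reaction energy in electronic energy between the reactant and the product, each at its lowest located minimum at B3LYP/def2-SVP//B3LYP-D3(BJ)/def2-SVP in the gas phase. After it stands a -1.1 kcal/mol reaction energy in electronic energy between the reactant and the product, each at its lowest located minimum at M06-2X/6-311+G(d,p)//B3LYP-D3(BJ)/def2-SVP in the gas phase. Then comes a -0.9 kcal/mol reaction energy in electronic energy between the reactant and the product, each at its lowest located minimum at M06-2X/6-31G(d)//B3LYP-D3(BJ)/def2-SVP in the gas phase. The calculation continues with a -2.1 kcal/mol reaction energy in electronic energy between the reactant and the product, each at its lowest located minimum at ωB97M-V/def2-TZVP//B3LYP-D3(BJ)/def2-SVP in the gas phase. Closing the series is a -2.0 kcal/mol reaction energy in electronic energy between the reactant and the product, each at its lowest located minimum at ωB97X-D/6-311+G(d,p)//B3LYP-D3(BJ)/def2-SVP in the gas phase.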